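In `N[C:2]1=[C:7](N)C[C:8](=O)[O:5]1>>N[C:2](=[O:5])[C:7]1(N)C[C:8]1=O` the bond C8-C7 has to be made and the bond C8-O5 has to be broken. What changes in this step is this: a carbon-carbon bond forms, a carbon-oxygen bond breaks, a carbon-oxygen single bond becomes a double bond and a carbon-carbon double bond becomes a single bond; the class of this step holds steps that start from one molecule, taken from a public data set and computed anew, that share one pattern of such changes with it. The class takes in which changing bonds share an atom and leaves out all else in a structure; in size the members go up to 10 non-hydrogen atoms. The reactant `N[C:7]1=[C:2](N)[O:5][C:8](=O)C1` is a cyclic ester whose five-membered ring runs through C2, C7, a methylene carbon, C8 and O5. O5 is the ring oxygen of the ester: it links C8, the carbonyl carbon, to C2. C2 and C7 are joined by the ring double bond, and each of them carries an amino group. C7 is also bonded to the methylene carbon, and that carbon is bonded to C8, so C7 and C8 stand one carbon apart in the ring. In the same step, C2-O5 rises to a double bond and C2-C7 drops to a single bond. The product `N[C:2](=[O:5])[C:7]1(N)C[C:8]1=O` holds a new three-membered ring of C7, C8 and the methylene carbon, with C8 as its ketone carbon. C7 now bears, beside its amino group, C2 outside the ring. C2 has become the carbon of a primary amide, with O5 as its carbonyl oxygen. Electronic energies in the gas phase, barriers from the minimum at the reactant end of the path; both levels on geometries from B3LYP-D3(BJ)/def2-SVP. This step's barrier is 40.6 kcal/mol at B3LYP/def2-SVP and 40.3 kcal/mol at B3LYP-D3(BJ)/def2-SVP: it moves by -0.3 kcal/mol. Among the 82 steps of its class computed alike the median move is -0.6 kcal/mol; between -1.8 kcal/mol and -0.1 kcal/mol lie eight of ten: this step lies inside that span. The class's median move, -0.6 kcal/mol, is smaller than the allowance, so it is the allowance that counts; the barrier at B3LYP-D3(BJ)/def2-SVP of a next step computed alike is estimated by its barrier at B3LYP/def2-SVP with the class's median added, give or take 1.2 kcal/mol: in the class itself that held for eight of ten or more of the steps. Left as it stands, this step's 40.6 kcal/mol at B3LYP/def2-SVP lies 0.3 kcal/mol from its barrier at B3LYP-D3(BJ)/def2-SVP; once the median is added the distance is 0.3 kcal/mol (the sum: 40.0 kcal/mol): within the allowance. This step is itself among the 82 steps counted.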